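Start with what sits on and next to the reacting atoms in `C[C:6]1=[CH:9][CH2:11][CH:5]=[C:1](c2ccccc2Cl)[CH2:8]1>>C[c:6]1[cH:9][cH:11][cH:5][c:1](-c2ccccc2Cl)[cH:8]1.[H][H]`. C6 bears a methyl group. C1 bears an aryl ring, a phenyl with chlorine on the ortho carbon, the carbon next to the one joined to C1. No bond of that aryl ring changes in this step. C9 and C5 each bear one hydrogen and no other group. C8 and C11 are the two ring methylene carbons, each with two hydrogens, and these are the atoms that give up hydrogen: H8 comes off C8, H11 comes off C11. The methylene carbon C8 stands between the two substituted ring carbons, C6 and C1. The methylene carbon C11 stands between the two ring carbons that bear hydrogen, C9 and C5.

The step drawn here, read from left to right, is a loss of dihydrogen from a cyclohexa-1,4-diene to an arene.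

The reactant ring has six carbons, in the order C6, C9, C11, C5, C1, C8, with double bonds as drawn at C9-C6 and C1-C5. C8 and C11 stand opposite each other in that ring, with two ring atoms between them along either side. On the product side the same six carbons form the benzene ring of the arene. It carries the methyl group on C6 and the aryl ring on C1, with C8 between those two carbons. The second product is dihydrogen.

Now the bond count. One bond forms, H11-H8, and two break, H11-C11 and C8-H8. Each of C8 and C11 keeps its other hydrogen. The four ring bonds at the two methylene carbons, C11-C9, C11-C5, C6-C8 and C8-C1, are single as drawn in the reactant and ring bonds of the arene in the product, and each gains double-bond character. C9-C6 and C1-C5 go the other way: double as drawn in the reactant, ring bonds of the arene in the product, and each loses double-bond character. The bond from C6 to the methyl group and the bond from C1 to the aryl ring are single as drawn on both sides.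

Counted from the minimum at the reactant end of the path, the energies are electronic, at B3LYP-D3(BJ)/def2-SVP in the gas phase; how far a bond has come is measured by the share made of its change in Wiberg bond order from end to end of the path. 45.5 kcal/mol up to the saddle point, -1.3 kcal/mol from end to end of the path. The saddle point in numbers: H11-H8 1.03 Å (bond order 0.43), H11-C11 1.51 Å (bond order 0.45) and C8-H8 1.50 Å (bond order 0.46). On the mean the three forming and breaking bonds have come 48% of their way at the saddle point; the 45 steps of its class computed alike show a median of 47%, eight of ten between 46% and 48%: this step lies at the upper edge of that span, within a point of its end. Cut in two at their median reaction energy, -3.4 kcal/mol, these steps part so: the more downhill half has its saddle points at a median of 46%, the other half at 48%: in this class the bonds have come less far at the saddle points of the more downhill steps; this step is of the less downhill half. The 87 classes computed alike, cut in three by their median reaction energies: in the most downhill third (-107.9 kcal/mol to -31.5 kcal/mol) the classes' saddle points lie at a median of 27%, in the middle third at 39%, in the third at the uphill end (-9.5 kcal/mol to +39.7 kcal/mol) at 51%; this step's class, at -3.4 kcal/mol, is of the last third; for related steps textbooks know this direction, the more downhill the earlier the saddle point, as the Hammond postulate. On a next step of this step's class allow for one point to either side of the class's median: eight of ten or more of its steps lie within that; less far the more downhill that next step is.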